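Look first at what sits on the reacting atoms in the drawing: `C#[C:8][CH2:4][NH:7][C:2](N)=O>>[NH:7]=[CH2:4].C#[C:8][C:2](N)=O`. C2 is a carbonyl carbon that carries an amino group and N7. N7 carries one hydrogen and C4, a methylene carbon. C4 sits next to C8, the inner carbon of a terminal alkyne. One molecule goes in and two come out, `C=N` and `C#CC(N)=O`.

Compare the two sides atom by atom. C2-C8 is the new bond. C4-C8 breaks, N7-C2 breaks, and C4-N7 rises to a double bond. Put simply, the carbonyl carbon hops from one end of the chain of N7, C4 and C8 to the other. The amino group and the oxygen on C2 appear unchanged on the right, as does the alkyne with its end hydrogen. C4 keeps its two hydrogens and N7 keeps its one. At the transition state the reacting atoms C2, N7, C4 and C8 form a ring of four atoms.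

What would a chemist make of this with only the drawing in hand? The forecaster reasoned that a shift across such a ring would be costly. It expected the new bond to C2 to be hard to build at the far side of the ring while two strong bonds weakened. The forecaster thought N7-C2 would resist breaking because of its partial double bond character. It judged C4-C8 to be among the strongest single bonds one can break. The forecaster assumed that the alkyne would get no help from C2 until that new bond was well formed. The forecaster then guessed a figure for the barrier from these costs. The forecaster reasoned that the step would be substantially uphill, which should push the transition state toward the product side. It expected a late transition state, with C4-C8 already long and the new bond largely made. The forecaster pictured C2 moving onto C8 and sliding off N7, with C2-C8 forming before C4-C8 gave way. It expected the cleavage of C4-C8 and the imine formation to come after the saddle, so the path would read as two stages.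

Now to the calculation. For everything below, energies are given in electronic energy at B3LYP-D3(BJ)/def2-SVP in the gas phase, unless something else is named, and a barrier is counted from the minimum at the reactant end of the path. In the same way, by bond order is meant the Wiberg bond order in the IAO basis, by charge the IAO charge.

Three bonds are worth watching along the way: C2-C8, C4-C8 and N7-C2. 1% into the stretch of the path in which the bonds change, the electronic energy at B3LYP-D3(BJ)/def2-SVP in the gas phase stands at 38.0 kcal/mol above the minimum at the reactant end of the path; C2-C8 is 2.76 Å long (bond order 0.00), C4-C8 is 1.56 Å long (0.96), N7-C2 is 1.41 Å long (1.03).

Move on to the middle of the stretch and check the same three bonds. 50% into that stretch the energy stands at 90.0 kcal/mol; C2-C8 is 2.44 Å long (bond order 0.13), C4-C8 is 2.64 Å long (0.14), N7-C2 is 1.50 Å long (0.84).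

Where is the top of the climb, and how high is it? The transition state lies at 58% of the stretch of the path in which the bonds change. In the calculation the climb comes out as a 92.1 kcal/mol barrier in electronic energy above the minimum at the reactant end of the path at B3LYP-D3(BJ)/def2-SVP in the gas phase. Beside it stands a 91.5 kcal/mol barrier in electronic energy above the minimum at the reactant end of the path at ωB97M-V/def2-TZVP//B3LYP-D3(BJ)/def2-SVP in the gas phase. On the height, the blind forecast of 70.0 kcal/mol for the barrier in electronic energy above the minimum at the reactant end of the path at B3LYP-D3(BJ)/def2-SVP in the gas phase lies 22.1 kcal/mol under the calculated value. The blind forecast that the transition state would be late does not hold: judged by how far the bond changes have come, the transition state is central.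

Do the bonds change together or one after the other? C4-C8 is half changed at 20% of the stretch of the path in which the bonds change, and C2-C8 is half changed at 68% of that stretch. N7-C2 is half changed at 75% of that stretch. As for the sequence, the blind forecast that C2-C8 would change before C4-C8 along the path does not hold: along the path C2-C8 lags behind C4-C8. Along the path C4-C8 changes before N7-C2.

How do the bonds stand against each other at the top? At the transition state, C2-C8 is less advanced than C4-C8, and C4-C8 is further along than N7-C2 at the transition state. Now the shape of the profile: the blind forecast that the path would run in two stages does not hold: the path has a single stage.

Go over the top and look at the same three bonds once more. 99% into the stretch of the path in which the bonds change, the electronic energy at B3LYP-D3(BJ)/def2-SVP in the gas phase stands at 52.3 kcal/mol above the minimum at the reactant end of the path; C2-C8 is 1.51 Å long (bond order 0.96), C4-C8 is 2.86 Å long (0.00), N7-C2 is 2.12 Å long (0.14). The point at 99% of that stretch is not the path's end: its energy stands 20.9 kcal/mol above the minimum at the product end of the path. The calculation gives a reaction energy of 31.4 kcal/mol in electronic energy between the minima at the two ends of the path at B3LYP-D3(BJ)/def2-SVP in the gas phase.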